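`CCNC(=S)Nc1cc(-n2cnc([CH:8]=[O:4])c2)ncn1.[MnH:3]<-1<-2(<-[C-]#[O+])(<-[P:5](C(C)C)(CC[NH:7]2CC[P:6]1(C(C)C)C(C)C)C(C)C)<-[C-]#[O+]`

The groups next to the metal Mn3 open this answer, and the step reads as follows: `CCNC(=S)Nc1cc(-n2cnc([CH:8]=[O:4])c2)ncn1.[MnH:3]<-1<-2(<-[C-]#[O+])(<-[P:5](C(C)C)(CC[NH:7]2CC[P:6]1(C(C)C)C(C)C)C(C)C)<-[C-]#[O+]>>CCNC(=S)Nc1cc(-n2cnc([CH2:8][O-:4])c2)ncn1.[Mn+:3]<-1<-2(<-[C-]#[O+])(<-[P:6](CC[NH:7]2CC[P:5]1(C(C)C)C(C)C)(C(C)C)C(C)C)<-[C-]#[O+]`. The ligands of Mn3 at the start include two carbon monoxide ligands and an amine pincer with two diisopropylphosphino arms. Phosphorus atoms P5 and P6 and the amine nitrogen N7 all sit on Mn3, N7 carries H7, and H3 sits on Mn3 as a hydride. The origin of both energies and geometries is OrbMol v2, which is a neural network potential. The partner is an aldehyde, with C8 bonded to O4 and to an imidazole ring; that ring joins a pyrimidine ring, which bears an ethyl thiourea group. The change drawn is a hydride transfer from manganese to a carbonyl carbon, which gives an ion pair. Which atoms move? In the drawing C8-H3 forms while Mn3-H3 breaks. The final drawing places a positive charge on Mn3 and a negative charge on O4, while the carbon monoxide ligands, P5, P6 and N7 stay on Mn3, and the thiourea group and both rings stay as they were.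

The drawing leaves several matters open. Do the drawn partners stand apart at the start? The two drawn molecules form a single complex at the start. Which spin state applies? The complex was taken as a singlet throughout. Where is H3 held in the final form? The drawing omits it, but at the end H3 is still held by Mn3 as well. What happens to O4 and to H7, which the drawing keeps on N7? The step ends at an ion pair, in which O4 is held by H7 on N7.

Now for the shape at the three points. No bond lengths are given for the start and the end, as too few were checked. C8-H3 is 1.65 Å at the top of the barrier, and Mn3-H3 is 1.72 Å at the top of the barrier. H3 therefore sits between Mn3 and C8 at this point. O4···H7 is 1.80 Å at the top of the barrier, and N7-H7 measures 1.03 Å at the top of the barrier. O4-C8 is 1.25 Å at the top of the barrier. At the top of the barrier Mn3-N7 comes to 2.13 Å. Mn3-P5 reads 2.28 Å at the top of the barrier, and at the top of the barrier Mn3-P6 measures 2.29 Å.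

OrbMol v2 imitates ωB97M-V/def2-TZVPD; a small network trained at this level on like steps corrected its electronic energies. The electronic energies contain no zero-point energy, while a hydrogen moves in this step. Barriers count from the first minimum, in gas-phase electronic energy. The step takes a climb of 5.7 kcal/mol to the saddle point. The barrier is counted from one arrangement and conformer of the partners, and a lower one may exist. The end lies at 0.4 kcal/mol against the start, which counts as level. Just this one step of the cycle was computed.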